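Notes to self on one step, as drawn: `CCC(=O)[N-:6][N+:3](C)=[CH2:8].CC(=O)O[CH:4]=[CH2:9]>>CCC(=O)[N:6]1[N:3](C)[CH2:8][CH2:9][C@H:4]1OC(C)=O`.

The forecaster's first thought on seeing these structures was that C8 should be the electrophilic end of the dipole and that N6 should be the nucleophilic one.

As drawn, from left to right, this step is a 1,3-dipolar cycloaddition of an azomethine imine to an alkene.

Partner A is `[CH2:8]=[N+:3](C)[N-:6]C(=O)CC`, which bears N3, N6 and C8, and partner B is `[CH2:9]=[CH:4]OC(C)=O`, which bears C4 and C9.

Reading the drawing: N3 carries a methyl group, a formal positive charge and a double bond to C8. N6 carries the formal negative charge and the acyl group. C4 bears the acetoxy group and a double bond to C9. C8-C9 and N6-C4 are the two bonds that form, and C8-N3 and C9-C4 each drop to a single bond. The product holds a five-membered ring.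

Back to the forecaster's reasoning. The forecaster reasoned that the oxygen of the ester group would feed electron density into the double bond and would make C9 the nucleophilic end of partner B. The forecaster reasoned that C8-C9 should be fairly advanced at the transition state because it would link the most nucleophilic carbon of the alkene to the most electrophilic carbon of the dipole. The forecaster expected N6-C4 to be still stretched there, with the carbon bearing the acetoxy group far from the nitrogen.

For the barrier, the forecaster thought this dipole would be reactive. The forecaster argued that the acyl group on N6 would delocalize the negative charge and would temper the nucleophilicity of that nitrogen. The forecaster judged that the alkene would be only modestly activated, and it inferred one figure for the barrier from these points. The forecaster expected the transition state to be early because the forming bonds would stay long and the alkene would be only partly pyramidalized.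

Now the calculation. Along the reaction coordinate, the path has a single stage. The exo transition state has a C8-C9 distance of 2.21 Å at the transition state. The forecast of 2.15 Å for C8-C9 proved 0.06 Å too short, which counts as a hit. The other forming bond comes in with an N6-C4 distance of 2.29 Å. The forecast of 2.45 Å for N6-C4 proved 0.16 Å too long. The finished ring has a C8-C9 distance of 1.54 Å at the product end of the path and an N6-C4 distance of 1.45 Å.

Next, how far the bonds have come. Bond orders are Wiberg bond orders in the IAO basis and charges are IAO charges, at B3LYP-D3(BJ)/def2-SVP. The optimised saddle point carries a bond order of 0.36 for C8-C9 at the transition state and a bond order of 0.25 for N6-C4. At the same point the two drawn double bonds carry a bond order of 1.41 for C8-N3 and a bond order of 1.55 for C9-C4. C8-C9 stands at 36% of its change in bond order, and N6-C4 stands at 25% of its change in bond order. The two forming bonds have made 30% of their change in bond order on average, with a synchronicity of 0.82 at the transition state. The blind forecast that the transition state would be early holds: the saddle point is early.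

Energies now. The setting, unless another is named: electronic energy, ωB97M-V/def2-TZVP//B3LYP-D3(BJ)/def2-SVP, the gas phase, with a barrier measured from the separated molecules. For the frontier orbitals, partner A has the HOMO of partner A at -6.0 eV at B3LYP-D3(BJ)/def2-SVP and the LUMO of partner A at -1.7 eV at B3LYP-D3(BJ)/def2-SVP. Partner B has the HOMO of partner B at -7.0 eV at B3LYP-D3(BJ)/def2-SVP and the LUMO of partner B at -0.5 eV at B3LYP-D3(BJ)/def2-SVP. The gap from the HOMO of partner B to the LUMO of partner A at B3LYP-D3(BJ)/def2-SVP, 5.3 eV, is smaller than the gap from the HOMO of partner A to the LUMO of partner B at B3LYP-D3(BJ)/def2-SVP, 5.6 eV.

The step as a whole comes with a -53.4 kcal/mol reaction energy in electronic energy between the separate, relaxed molecules of the two sides at ωB97M-V/def2-TZVP//B3LYP-D3(BJ)/def2-SVP in the gas phase.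

Now the climb, split into what each partner pays and what the contact returns. The electronic distortion energy of partner B at B3LYP-D3(BJ)/def2-SVP in the gas phase, 9.4 kcal/mol, is smaller than that of partner A, 13.7 kcal/mol. The 13.7 kcal/mol of electronic energy to distort partner A, the 9.4 kcal/mol of electronic energy to distort partner B and the electronic interaction energy of -18.9 kcal/mol between them add up to the barrier of 4.2 kcal/mol in electronic energy above the separated molecules at B3LYP-D3(BJ)/def2-SVP in the gas phase. The figure for the step itself is a 10.8 kcal/mol barrier in electronic energy above the separated molecules at ωB97M-V/def2-TZVP//B3LYP-D3(BJ)/def2-SVP in the gas phase. The blind forecast of 16.0 kcal/mol for the barrier in electronic energy above the separated molecules at ωB97M-V/def2-TZVP//B3LYP-D3(BJ)/def2-SVP in the gas phase proved 5.2 kcal/mol too high.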